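Question: for the step `C/[CH:8]=[CH:3]/[C:1](=O)[CH:5]=O>>C[CH:8]([CH:5]=O)[CH:3]=[C:1]=O`, what would a reader of the structures alone forecast for the barrier, for the two partial bonds and for the position of the transition state, and what does the calculation give?

The forecaster could see the reactant `C/[CH:8]=[CH:3]/[C:1](=O)[CH:5]=O`, the product `C[CH:8]([CH:5]=O)[CH:3]=[C:1]=O`, the list of bonds that change, the method and the medium. It could see no energy, no distance and no bond order. The drawn structures show this much. In the reactant the formyl carbon C5 is bonded to the ketone carbon C1, and C1 is bonded to C3 of an alkene whose other carbon, C8, bears a methyl group. In the product C5 is bonded to C8, and C1 is the central carbon of a ketene unit. Between the two drawings C1-C5 breaks and C5-C8 forms. C1-C3 rises to a double bond, and C3-C8 drops to a single bond. The reacting atoms C1, C3, C8 and C5 form a ring of four atoms at the transition state.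

The forecaster reasoned that a formyl carbon shifting between the two termini of a three-carbon unit could not keep good overlap with both at once. It reasoned that this mismatch should be paid for in energy. The forecaster thought that the formyl carbonyl and the methyl group would each give some relief by stabilising the character building up on their carbons. The barrier was expected to be very high all the same. On the geometry, the forecaster expected the breaking bond to be stretched well beyond a normal single bond. It expected the forming bond to be the longer of the two, and it reasoned that the product should lie above the reactant through its loss of conjugation. The forecaster judged that two long partial bonds in a four-centre arrangement would make the transition state central.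

Now the calculation, geometry before energy. The saddle point shows C5-C8 at 2.25 Å and C1-C5 at 2.07 Å at the transition state. A word on definitions: by bond order is meant the Wiberg bond order in the IAO basis, by charge the IAO charge, at B3LYP-D3(BJ)/def2-SVP on the data set's geometries. For the two partial bonds the calculation gives a C5-C8 bond order of 0.35 at the transition state and a C1-C5 bond order of 0.35. The two bonds of the carbon frame show a C1-C3 bond order of 1.48 and a C3-C8 bond order of 1.26. On the share of change of each partial bond: C5-C8 has made 36% of its change in bond order, and C1-C5 has made 63% of its change in bond order. On their mean: the two forming and breaking bonds have made 50% of their change in bond order on average.

The question of height comes next, and with it a convention: what follows is electronic energy at B3LYP-D3/TZVP in the gas phase wherever nothing else is named, with each barrier counted from the reactant as the data set optimised it on its own. Bond orders and charges are ours, at B3LYP-D3(BJ)/def2-SVP on the geometries of the RGD1 data set; the energies are that set's own, at B3LYP-D3/TZVP; the set assigned the saddle point to this reaction with a trained classifier, and it reports no path followed from it at a DFT level. The calculation gives a barrier of 71.2 kcal/mol in electronic energy at B3LYP-D3/TZVP in the gas phase (above the reactant as the data set optimised it on its own). For the two sides it gives a reaction energy in electronic energy at B3LYP-D3/TZVP in the gas phase (between the molecules of the two sides, each as the data set optimised it on its own) that comes to 3.8 kcal/mol. For the back reaction it gives a reverse barrier of 67.4 kcal/mol in electronic energy at B3LYP-D3/TZVP in the gas phase (above the product as the data set optimised it on its own).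

The verdicts follow, item by item. On the forming bond: the blind forecast of 2.20 Å for C5-C8 at the transition state was 0.05 Å too short, which counts as a hit. On the breaking bond: the forecast of 2.05 Å for C1-C5 was 0.02 Å too short, which counts as a hit. On the position of the transition state: the blind forecast that the transition state would be central holds: the transition state is central. On the barrier: the blind forecast of 52.0 kcal/mol for the barrier in electronic energy at B3LYP-D3/TZVP in the gas phase (above the reactant as the data set optimised it on its own) was 19.2 kcal/mol too low.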